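`O=C(C(F)(F)F)[C:1]1([N+:7](=[O:6])[O-:5])CCC[CH2:2]1`

C1 of the reactant carries a nitro group, bonded through N7, and a trifluoroacetyl group; C2, the ring carbon next to it, is a methylene carbon with H2 as one of its two hydrogens: `O=C(C(F)(F)F)[C:1]1([N+:7](=[O:6])[O-:5])CCC[CH2:2]1>>O=C(C(F)(F)F)[C:1]1=[CH:2]CCC1.[N:7](=[O:6])[OH:5]`. As drawn, from left to right, this step is a five-centre loss of nitrous acid from a nitroalkane. The reactant side holds a single molecule, `O=C(C(F)(F)F)[C:1]1([N+:7](=[O:6])[O-:5])CCC[CH2:2]1`, a ketone built on a cyclopentane ring. O5 and O6 are the two nitro oxygens, with O5 drawn bearing the formal negative charge and N7 the formal positive charge. The product side holds two molecules. One is `O=C([C:1]1=[CH:2]CCC1)C(F)(F)F`, a cyclopentene ketone whose trifluoroacetyl group stands on the alkene carbon C1. The other is `[O:6]=[N:7][OH:5]`, nitrous acid, made up of N7, O5, O6 and H2, with N7 and O5 formally neutral. Two bonds are gone: H2-C2 breaks, which takes H2 off the ring, and C1-N7 breaks, which takes the nitrogen off the ring. One bond is new: H2-O5 forms, at the oxygen drawn with the negative charge in the reactant. C2-C1 rises to a double bond, and C2 ends with one hydrogen. The ring double bond of the product stands directly next to the ketone carbonyl group. Energies, geometries and harmonic frequencies alike come from B3LYP-D3(BJ)/def2-SVP, gas phase; both reaction energies are differences between the separate, relaxed molecules of the two sides, product side less reactant side; throughout this class one molecule becomes two; 298.15 K, every species an ideal gas at 1 atm; the entropy term means minus the temperature times the entropy of the product side less that of the reactant side, so lost entropy shows as a plus. This step's reaction energy is 18.0 kcal/mol in electronic energy and 1.4 kcal/mol in free energy: a correction of -16.6 kcal/mol. One molecule ends as two, so vibration has turned into free motion: the entropy term alone comes to -13.7 kcal/mol; the remaining -2.9 kcal/mol of the correction comes from zero-point energy and thermal enthalpy. Taking every class together, over 8,900 computed steps in which one molecule becomes two, none larger than 27 non-hydrogen atoms, the median correction is -15.2 kcal/mol, four in five from -17.1 kcal/mol to -13.4 kcal/mol; without a class to go by, the rule by the count of molecules gives the estimate: the electronic reaction energy less 15.2 kcal/mol, with a margin of 1.9 kcal/mol. That margin comes from the steps counted, most of which lose a small molecule, and does not hold for every class: many steps that split a molecule take off about 18 kcal/mol. -16.6 kcal/mol is the median correction of 94 counted steps of this one class; four in five of them lie from -17.7 kcal/mol to -15.7 kcal/mol; this step lies inside that range. The class's rule gives a further step's reaction energy in free energy as its electronic reaction energy less 16.6 kcal/mol, and its margin is 1.1 kcal/mol, that range's farthest reach from its median, which covers at least four in five of the counted steps; a margin here is on the correction alone, not on the reaction energy's own accuracy. For this step the count of molecules alone leads to 2.8 kcal/mol, the calculation to 1.4 kcal/mol: a gap of 1.4 kcal/mol, inside the count's margin of 1.9 kcal/mol. The class's rule on this step: 18.0 kcal/mol less 16.6 kcal/mol gives 1.4 kcal/mol, which is the computed value to the tenth; on this step the class's rule is the closer of the two. With the geometries unchanged, a better level, ωB97M-V/def2-TZVP, gives this step an electronic reaction energy of +12.6 kcal/mol. In free energy that makes -4.0 kcal/mol, which is downhill, not uphill.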